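`Br/[CH:6]=[CH:7]/[CH:3]=[CH2:8].O=C1CC[CH:1]=[C:2]1Br>>O=C1CC[C@H:1]2[CH2:8][CH:3]=[CH:7][C@H:6](Br)[C@@:2]12Br`

`Cl/[CH:6]=[CH:7]/[CH:3]=[CH2:8].O=C1CC[CH:1]=[C:2]1Br>>O=C1CC[C@H:1]2[CH2:8][CH:3]=[CH:7][C@H:6](Cl)[C@@:2]12Br`

One class holds both reactions shown: taken from left to right as drawn, either one is a Diels-Alder reaction.

The single change between the two reactions is the halogen on C6: the bromo member carries bromine there, the chloro member chlorine. On the left-hand side of each stand two molecules. One is an open chain of four carbons, C8, C3, C7 and C6, with double bonds at C8-C3 and C7-C6. The other, the same in both members, is a five-membered ring ketone with a double bond at C1-C2 and a bromine on C2. On the right-hand side of each stands one molecule with two fused rings: the five-membered ring and a new six-membered ring of C1, C8, C3, C7, C6 and C2. Two bonds form, C8-C1 and C6-C2. C8-C3 drops to a single bond, C7-C6 drops to a single bond, and C1-C2 drops to a single bond. C3-C7 rises to a double bond. On both sides the changed halogen sits directly on C6, an atom whose bonds change. On the left-hand side C6 is the end of the chain; on the right-hand side it is a ring carbon bonded to C2, the carbon with the ring bromine.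

For both members the reaction energy is taken between the separate, relaxed molecules of the two sides, right-hand side less left-hand side; gas phase and electronic energy are common to the four reaction energies; reaction energies are ranked with their signs, the more negative being the lower, and not ranked at 1.0 kcal/mol or less apart; the same structures, those optimised at B3LYP-D3(BJ)/def2-SVP, are used at both levels.

Taken at B3LYP-D3(BJ)/def2-SVP, the reaction energy is -42.3 kcal/mol in the bromo member's case and -41.2 kcal/mol in the chloro member's: the bromo member is lower in reaction energy by 1.1 kcal/mol.

At B3LYP-D3(BJ)/def2-TZVP the reaction energy of the bromo member is -34.1 kcal/mol and that of the chloro member -32.4 kcal/mol: the bromo member is lower in reaction energy by 1.7 kcal/mol.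

The difference, the chloro member's reaction energy less the bromo member's, is what a formal exchange would cost or give: the chloro member's reaction forwards together with the bromo member's backwards.

Putting B3LYP-D3(BJ)/def2-TZVP in place of B3LYP-D3(BJ)/def2-SVP shifts the bromo member's reaction energy by +8.2 kcal/mol and the chloro member's by +8.8 kcal/mol; with its sign, the difference is +1.1 kcal/mol before and +1.7 kcal/mol after the change, 0.6 kcal/mol apart.

From 3,825 reactions of this class 3,580 pairs were formed and counted: this change of level shifts a reaction energy by 7.7 kcal/mol and the difference within a pair by 0.4 kcal/mol, median sizes; in eight pairs out of ten the difference changes by at most 0.9 kcal/mol; for the 2,304 pairs that can be ranked at B3LYP-D3(BJ)/def2-SVP, the ranking at B3LYP-D3(BJ)/def2-TZVP is the same in 2,049, reversed in 27 and too close to call in 228; this pair was itself counted.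

If a further pair from the class is to be judged, carry the difference at B3LYP-D3(BJ)/def2-SVP over unchanged; eight times out of ten the difference at B3LYP-D3(BJ)/def2-TZVP lies within 0.9 kcal/mol of that; the lower member stays the lower in 2,049 of 2,304 pairs that can be ranked; single reaction energies are shifted at least twice as much, 7.7 kcal/mol against 0.4 kcal/mol in the median; what is measured is the change of level, not the error of either level.

This pair's own difference changes by 0.6 kcal/mol between the two settings, within the rule's 0.9 kcal/mol; at B3LYP-D3(BJ)/def2-SVP as at B3LYP-D3(BJ)/def2-TZVP, the lower reaction energy belongs to the bromo member.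

How often such an estimate holds was counted on some computed cases of the class; for further cases it may hold less often.

The reaction energies are better taken from ωB97M-V/def2-TZVP, which on the same geometries gives -42.7 kcal/mol for the bromo member and -41.7 kcal/mol for the chloro member.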